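`Br[C:8]#[N+:1][O-:9].O=C1C=CC(=O)[CH:5]=[C:6]1Cl`
`Br[C:8]#[N+:1][O-:9].O=C1C=C(Cl)C(=O)[CH:2]=[CH:10]1`

I start with what is drawn. `[O-:9][N+:1]#[C:8]Br` is a chain of three heavy atoms with a bromine at one end: bromine sits on C8, C8 is bound to N1, and N1 is bound to O9. `O=C1C=CC(=O)C(Cl)=C1` is a six-membered ring with two carbonyl groups and two carbon-carbon double bonds. One double bond carries the chlorine. I name its atoms C5 and C6: chlorine sits on C6, hydrogen on C5, and each has a carbonyl group beside it. The other double bond has hydrogen on both ends, C2 and C10. C2 stands beside the carbonyl that is joined to the chlorinated carbon. C10 stands beside the other carbonyl.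

Now the fork. The chain offers two ends, C8 and O9. The ring offers two double bonds, and each can be taken in two orientations. That makes four paths. Path 4 forms C8-C5 and O9-C6: `Br[C:8]#[N+:1][O-:9].O=C1C=CC(=O)[CH:5]=[C:6]1Cl>>O=C1C=CC(=O)[C@@H:5]2[C:8](Br)=[N:1][O:9][C@:6]12Cl`. Path 3 forms C8-C6 and O9-C5: `Br[C:8]#[N+:1][O-:9].O=C1C=CC(=O)[CH:5]=[C:6]1Cl>>O=C1C=CC(=O)[C@H:5]2[O:9][N:1]=[C:8](Br)[C@@:6]12Cl`. Path 2 forms C8-C2 and O9-C10: `Br[C:8]#[N+:1][O-:9].O=C1C=C(Cl)C(=O)[CH:2]=[CH:10]1>>O=C1C=C(Cl)C(=O)[C@H:2]2[C:8](Br)=[N:1][O:9][C@@H:10]12`. Path 1 forms C8-C10 and O9-C2: `Br[C:8]#[N+:1][O-:9].O=C1C=C(Cl)C(=O)[CH:2]=[CH:10]1>>O=C1C=C(Cl)C(=O)[C@@H:2]2[O:9][N:1]=[C:8](Br)[C@H:10]12`. On every path two bonds form, and the reacting atoms make a ring of five atoms at the transition state.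

What would a forecaster make of this from the structures alone? The forecaster reasoned that chlorine would feed electrons into its own double bond and would stand in the way at one end of it. It expected that the bond without chlorine would be the easier target, and that paths 1 and 2 would lie below paths 3 and 4. The forecaster argued that path 3 would press the bromine-bearing C8 against the chlorine. The forecaster thought that path 4 would put the slim O9 on C6, and that path 4 should lie clearly below path 3. The forecaster reasoned, probably mistakenly, that the pull of chlorine would leave C2 slightly more electrophilic than C10; the usual picture points to C10, which is β to the carbonyl nearer the chlorine. The forecaster mistook C8 for the nucleophilic end, which in a nitrile oxide is the oxygen, and so expected that C8 would prefer C2, and that path 2 would edge out path 1 by a small margin.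

Energies are given in electronic energy at ωB97M-V/def2-TZVP//B3LYP-D3(BJ)/def2-SVP in the gas phase, unless something else is named, and a barrier is counted from the separated molecules. As to the four barriers, the blind forecast that the barriers would rise in the order path 2, path 1, path 4 and path 3 holds as far as the calculation tells them apart: in rising order of the barrier in electronic energy above the separated molecules at ωB97M-V/def2-TZVP//B3LYP-D3(BJ)/def2-SVP in the gas phase: path 1, 7.1 kcal/mol, and path 2, 7.2 kcal/mol, and path 4, 8.0 kcal/mol, about the same; path 3, 10.0 kcal/mol. I look at the closest pair now. Path 1 and path 2 lie too close to name a winner: the barrier in electronic energy above the separated molecules at ωB97M-V/def2-TZVP//B3LYP-D3(BJ)/def2-SVP in the gas phase of path 2 and that of path 1 lie 0.1 kcal/mol apart, which counts as about the same. Next I set path 4 beside path 1, and the barrier in electronic energy above the separated molecules at ωB97M-V/def2-TZVP//B3LYP-D3(BJ)/def2-SVP in the gas phase of path 1 and that of path 4 lie 0.9 kcal/mol apart, which counts as about the same. Then path 3: the barrier in electronic energy above the separated molecules at ωB97M-V/def2-TZVP//B3LYP-D3(BJ)/def2-SVP in the gas phase of path 3 lies 2.9 kcal/mol above that of path 1. Across the series I note a range of 2.9 kcal/mol between the lowest and the highest value of the barrier in electronic energy above the separated molecules at ωB97M-V/def2-TZVP//B3LYP-D3(BJ)/def2-SVP in the gas phase in the series.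

Now I go inside the transition states. By bond order is meant the Wiberg bond order in the IAO basis, at B3LYP-D3(BJ)/def2-SVP. The transition state is early in all four paths. I take path 4. C8-C5 has made 31% of its change in bond order at the transition state of path 4, and O9-C6 has made 18% of its change in bond order. Its saddle point has a synchronicity of 0.74 at the transition state of path 4. On to path 2. C8-C2 has made 29% of its change in bond order at the transition state of path 2, and O9-C10 has made 24% of its change in bond order. I read there a synchronicity of 0.91 at the transition state of path 2. Path 1 is next. C8-C10 has made 29% of its change in bond order at the transition state of path 1, and O9-C2 has made 23% of its change in bond order. I write down a synchronicity of 0.88 at the transition state of path 1. Now path 3. C8-C6 has made 30% of its change in bond order at the transition state of path 3, and O9-C5 has made 27% of its change in bond order. Its saddle point has a synchronicity of 0.94 at the transition state of path 3.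

One more set of numbers comes next. I put down a barrier on path 4 of 2.9 kcal/mol in electronic energy above the separated molecules at B3LYP-D3(BJ)/def2-SVP in the gas phase. Beside it goes a barrier on path 2 of 2.3 kcal/mol in electronic energy above the separated molecules at B3LYP-D3(BJ)/def2-SVP in the gas phase. Then comes a barrier on path 1 of 2.2 kcal/mol in electronic energy above the separated molecules at B3LYP-D3(BJ)/def2-SVP in the gas phase. I add a barrier on path 3 of 5.2 kcal/mol in electronic energy above the separated molecules at B3LYP-D3(BJ)/def2-SVP in the gas phase.

Then the products. In rising order of the reaction energy in electronic energy between the separate, relaxed molecules of the two sides at ωB97M-V/def2-TZVP//B3LYP-D3(BJ)/def2-SVP in the gas phase: path 4, -48.6 kcal/mol; path 1, -47.3 kcal/mol, and path 2, -47.0 kcal/mol, about the same; path 3, -43.5 kcal/mol.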